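How high is the barrier when this ruthenium complex hands its hydrogens to a ketone? Let us begin with the drawing and read it before any figure: `O=C(NCC[C:4](c1ccccc1F)=[O:3])Nc1ccc(Br)cn1.[RuH:5]<-1<-2<-3<-4<-5<-6([N](CC[NH2:6]1)S(=O)(=O)C)<-[cH]1[cH]2[cH]6[cH]3[cH]5[cH]41>>O=C(NCC[C@H:4](c1ccccc1F)[OH:3])Nc1ccc(Br)cn1.[Ru:5]<-1<-2<-3<-4<-56([N](CC[NH:6]6)S(C)(=O)=O)<-[cH]6[cH]5[cH]4[cH]1[cH]3[cH]62`

Behind the geometries and energies stands OrbMol v2, a neural network potential. Arrows mark atoms through which ligands lend electrons to the metal, and arrows from neighbouring carbons stand for one side-on hold. At the start Ru5 bears benzene and a mesylated ethylenediamine. Ru5 also carries H5, and N6, the amine nitrogen on Ru5, carries H6. The other nitrogen of the diamine carries the mesyl group and is bonded to Ru5 as well, and with the ethylene bridge those atoms complete a ring on the metal. The two drawn molecules form a single complex at the start and at the end. In the drawing C4-H5 and O3-H6 form, and Ru5-H5 and N6-H6 break. As drawn, the step is a transfer of two hydrogens, one from ruthenium and one from nitrogen, to a carbonyl group. The receiving ketone carries a fluorophenyl ring on C4, with the fluorine on the ring carbon next to the attachment, and a chain that ends in a urea with a bromopyridine ring.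

The forecaster saw the structures, the type of step, the method and a remark on the start, but no number. The forecaster reasoned that the hydride on Ru5 and the acidic proton on N6 sat on neighbouring sites, which let the ketone take both without attaching to the metal, with C4 approaching H5 while O3 accepted a hydrogen bond from H6. It judged that the mesyl group, by drawing electron density from its nitrogen, made the metal somewhat less hydridic but H6 more acidic, and that the benzene ring, a compact and modest donor, added little crowding. It reasoned that the ortho fluorine made C4 more electrophilic, although twisting of the aryl ring might cost some overlap with the carbonyl. It expected the distant urea and bromopyridine to act mainly through folding, their hydrogen bonds perhaps stabilising the starting minimum and then persisting or weakening on the way up. It expected hydride movement to lead and proton transfer to lag, leaving H6 mainly on N6 and O3 strongly polarised, with Ru5-H5 stretching only modestly as the metal kept contact with the departing hydride. It reasoned that the paired transfer avoided much charge separation and judged the barrier low, allowing a small penalty for disrupting the folded, hydrogen-bonded minimum.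

What the calculation found comes next. OrbMol v2 approximates ωB97M-V/def2-TZVPD, and a small network trained at this level on similar steps corrected the electronic energies. Zero-point energy is missing from the electronic energies, while a hydrogen moves in this step. The scale is gas-phase electronic energy, from the first minimum. The calculation gives a 13.8 kcal/mol barrier. The start is one located arrangement of the partners, in one conformer, which need not be the lowest. For the barrier the forecast stood at 10.0 kcal/mol, 3.8 kcal/mol too low. End minus start is -0.7 kcal/mol, too little to call one the lower.

The geometry tells how far each hydrogen has travelled. At the saddle point the hydride lies nearer to carbon than to the metal but still bridges both, and the proton is on the move. Take the hydride first: at the transition state C4-H5 stands at 1.20 Å, and Ru5-H5 is 1.91 Å at the transition state. Now hold the forecast against those figures: on C4-H5 at the saddle point the forecaster named 1.52 Å, which is 0.32 Å too long, and the guess for Ru5-H5 at the saddle, 1.74 Å, ended up 0.17 Å too short. Turn to the proton next: at the transition state O3-H6 comes to 1.32 Å, and at the transition state N6-H6 measures 1.18 Å. The frame around the moving hydrogens completes the picture: at the saddle point Ru5-N6 stands at 2.09 Å, and O3-C4 is 1.33 Å in the transition state. At the transition state the angle Ru5-H5-C4 comes to 153°, and the angle N6-H6-O3 measures 167° at the saddle point. A stop on the way, at an ion pair in which only the hydride has moved, is not ruled out by this method, and it would mean a second saddle point. No bond lengths are given for the start and the end, as too few were checked. Only this step of the cycle was computed.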